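Picture the forecaster in front of this step, knowing nothing but the structures: `C[C@H:6]([CH:3]=[CH2:8])[CH2:9][C:1](F)=[CH2:7]>>C/[CH:6]=[CH:3]\[CH2:8][CH2:7][C:1](F)=[CH2:9]`. The forecaster thought that little charge would develop along the path, and it reasoned that the barrier would come mostly from stretching C6-C9 while partial bonding at C8-C7 paid back part of the cost.

Now read the drawing with me. C6 carries the methyl group and is joined to C3 and to C9. C3 is double-bonded to C8. C9 is joined to C1, and C1 carries the fluorine and is double-bonded to C7. So you have a chain of six carbons running C8, C3, C6, C9, C1, C7, with a double bond at each end. What must change? C6-C9 breaks and C8-C7 forms. C3-C6 rises to a double bond, and C9-C1 rises to a double bond. C8-C3 drops to a single bond, and C1-C7 drops to a single bond. The step drawn here, read from left to right, is a Cope rearrangement.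

What about the two substituents? The forecaster argued that the methyl group on C6 would loosen the saddle point slightly and lengthen both partial bonds. The forecaster assumed a pseudo-axial methyl group since the product alkene was cis, and it expected a small penalty on the barrier from that. The forecaster judged that the fluorine on C1 would leave the barrier close to the unsubstituted value.

How high would all this put the barrier? The forecaster inferred its figure by combining the barrier of the parent step with that penalty and the loosening.

And where would the saddle point sit? The forecaster expected a small driving force because a monosubstituted terminal alkene would become an internal disubstituted one. With so small a driving force the saddle point should sit near the middle of the path. The breaking bond should come out slightly longer than the forming one.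

Now leave the forecast behind and open the calculation. How does the path run? The path runs in one stage.

Take the bond that breaks. The calculation has C6-C9 measuring 1.55 Å at the reactant end of the path and C6-C9 measuring 2.10 Å at the transition state. The forecast of 2.05 Å for C6-C9 is 0.05 Å shorter than the calculated value and counts as a hit.

Now the bond that forms. The optimised structure has C8-C7 measuring 1.55 Å at the product end of the path and C8-C7 measuring 2.10 Å at the transition state. The forecast of 2.00 Å for C8-C7 is 0.10 Å shorter than the calculated value and counts as a hit. C8-C7 at the transition state, 2.10 Å, and C6-C9, 2.10 Å, are about the same.

Next, the bonding itself. The charges are IAO charges and the bond orders are of Wiberg's kind, in the IAO basis, at B3LYP-D3(BJ)/def2-SVP. Along the atoms C6, C3 and C8 you find C3-C6 with a bond order of 1.41 at the transition state and C8-C3 with a bond order of 1.45. Along C9, C1 and C7 you find C9-C1 with a bond order of 1.40 and C1-C7 with a bond order of 1.41.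

How far have the bonds that form and break come? The saddle point has C6-C9 with a bond order of 0.45 and C8-C7 with a bond order of 0.46. C6-C9 stands at 53% of its change in bond order, and C8-C7 stands at 47% of its change in bond order. On average the two forming and breaking bonds stand at 50% of their change in bond order. The blind forecast that the transition state would be central holds: the saddle point is central.

That leaves the energy. The level is ωB97M-V/def2-TZVP//B3LYP-D3(BJ)/def2-SVP in the gas phase, the energies are given in electronic energy and a barrier is counted from the minimum at the reactant end of the path, unless something else is named. The step carries a -2.1 kcal/mol reaction energy in electronic energy between the minima at the two ends of the path at ωB97M-V/def2-TZVP//B3LYP-D3(BJ)/def2-SVP in the gas phase. And how high is the pass? Getting over it takes a barrier of 38.7 kcal/mol in electronic energy above the minimum at the reactant end of the path at ωB97M-V/def2-TZVP//B3LYP-D3(BJ)/def2-SVP in the gas phase. The blind forecast of 31.0 kcal/mol for the barrier in electronic energy above the minimum at the reactant end of the path at ωB97M-V/def2-TZVP//B3LYP-D3(BJ)/def2-SVP in the gas phase lies 7.7 kcal/mol under the calculated value.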